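One reacting carbon of the azine bears an ortho-chlorophenyl group and the other a hydrogen, and one reacting carbon of the alkyne bears a methyl group and the other a hydrogen: `Clc1ccccc1-[c:11]1[n:10][n:3][cH:9][n:5][n:8]1.C[C:4]#[CH:2]>>C[C:4]1=[CH:2][C@:11]2(c3ccccc3Cl)[N:10]=[N:3][C@H:9]1[N:5]=[N:8]2`. The step drawn here, read from left to right, is a Diels-Alder reaction of an azine with an alkyne. The azine is a six-membered ring of four nitrogen atoms and two carbon atoms, running C11, N10, N3, C9, N5, N8 and back to C11. Its two carbons stand opposite each other: C11 lies between N8 and N10, and C9 between N3 and N5. The alkyne is propyne, with C2 as its terminal carbon and C4 as the internal carbon that holds the methyl group. Two bonds form. C11-C2 joins the aryl-bearing ring carbon to the terminal alkyne carbon, and C9-C4 joins the hydrogen-bearing ring carbon to the methyl-bearing alkyne carbon. Within the azine ring, C11-N8, C11-N10, N5-C9 and N3-C9 each drop to a single bond, while N8-N5 and N10-N3 each rise to a double bond. C2-C4, a triple bond in the alkyne, is a double bond in the product. The new skeleton is a bicycle whose bridgeheads C11 and C9 are linked by three two-atom bridges, each holding one double bond; both bridgeheads are now saturated carbons and are drawn as stereocentres. Counted from the separated molecules: electronic energies, gas phase, geometries from B3LYP-D3(BJ)/def2-SVP throughout. Between B3LYP/def2-SVP and B3LYP-D3(BJ)/def2-SVP this step's barrier moves by -9.4 kcal/mol: from 21.0 kcal/mol to 11.6 kcal/mol. In its class the 182 steps computed alike have a median move of -9.1 kcal/mol; eight of ten moves range from -10.9 kcal/mol to -7.2 kcal/mol: this step lies inside that span. On a next step computed alike the B3LYP/def2-SVP barrier and the class's median together estimate the barrier that B3LYP-D3(BJ)/def2-SVP would give, allowance 1.9 kcal/mol: eight of ten or more of the steps counted came within the allowance. Before anything is added, this step's two barriers stand 9.4 kcal/mol apart; counting the median in, the sum is 11.9 kcal/mol, the distance 0.3 kcal/mol: within the allowance. The 182 steps counted do not include this step.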